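How far along its path does the saddle point of this step lie, and does that go with the other steps of its class?

Let us begin at the reactant end of the path, before any bond has started to change, and take the structures one at a time. The reaction as drawn, with its reacting atoms labelled, is `CN(C)C(=O)[CH:2]=[N+:7]=[N-:9].C/[CH:5]=[CH:1]/C=O>>CN(C)C(=O)[C@@H:2]1[N:7]=[N:9][C@@H:1](C=O)[C@@H:5]1C`. The step drawn here, read from left to right, is a 1,3-dipolar cycloaddition of a diazo compound to an alkene.

On the left stand two molecules. One is the diazo compound, whose three reacting atoms run in a chain: C2, N7, N9. C2 carries one hydrogen and the carbonyl carbon of a dimethylamide group, and it is drawn with a double bond to N7. N7 stands between C2 and N9 and bears the formal positive charge. N9 is the terminal nitrogen, double-bonded to N7, and it bears the formal negative charge.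

The other molecule is the alkene, with its double bond between C5 and C1. C5 carries one hydrogen and a methyl group. C1 carries one hydrogen and an aldehyde group, whose carbonyl carbon is joined directly to C1. The dimethylamide group and the aldehyde group both appear unchanged on the right of the arrow.

Now read across the arrow. Two bonds form, both between the molecules. The new bond C2-C5 joins the carbon bearing the dimethylamide group to the carbon bearing the methyl group. The new bond N9-C1 joins the terminal nitrogen to the carbon bearing the aldehyde group. C2-N7 drops to a single bond, and C5-C1 drops to a single bond. N7-N9 is drawn double on both sides of the arrow, and on the right its two nitrogens carry no formal charge.

The product therefore holds a five-membered ring of three carbons and two nitrogens, running C2, N7, N9, C1, C5 and back to C2. Each of the three ring carbons keeps its hydrogen and its group, and each is drawn with a defined configuration.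

Between these two ends lies the saddle point, where the reacting atoms C2, N7, N9, C1 and C5 form a ring of five atoms. From that saddle point the path runs down to the two molecules on one side and to the product on the other.

Energies are electronic, at B3LYP-D3(BJ)/def2-SVP in the gas phase, counted from the complex of the two partners; how far a bond has come means the share made of its change in Wiberg bond order between the path's two ends. The step has a barrier of 19.7 kcal/mol and a reaction energy of -9.9 kcal/mol. The saddle point has C2-C5 at 2.07 Å (bond order 0.46) and N9-C1 at 2.42 Å (bond order 0.24). On the mean the two forming bonds have come 36% of their way at the saddle point; the 657 steps of its class computed alike show a median of 34%, eight of ten between 27% and 39%: this step lies inside that span. Halved at the median of their reaction energies, -23.3 kcal/mol, these steps show a median of 32% at the saddle points of the more downhill half and of 37% in the other half: in this class the bonds have come less far at the saddle points of the more downhill steps; this step is of the less downhill half. Taken class by class, 87 classes computed alike: the classes' saddle points lie at a median of 27% in the third with the most downhill median reaction energies (-107.9 kcal/mol to -31.5 kcal/mol), 39% in the middle third, 51% in the third at the uphill end (-9.5 kcal/mol to +39.7 kcal/mol); this step's class, at -23.3 kcal/mol, belongs to the middle third; for related steps textbooks know this direction, the more downhill the earlier the saddle point, as the Hammond postulate. A next step of this step's class has 7 points to allow for around the class's median: eight of ten or more of its steps keep within that; less far the more downhill that next step is. For steps of this kind the more reliable ωB97M-V/def2-TZVP puts the reaction energy about 8 kcal/mol lower than B3LYP-D3(BJ)/def2-SVP does, which would make it about -18 kcal/mol for this step. At ωB97M-V/def2-TZVP the median reaction energy for this step's class would be about -31 kcal/mol in place of -23.3 kcal/mol.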